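`C=C[C:2](=[O:9])[C:7](C)(O)[O:6]C`

Start with what you can read off the drawing: C2 is a carbonyl carbon with a vinyl group on it and O9 as its oxygen, and its neighbour C7 carries a methyl group, a hydroxyl group and the methoxy oxygen O6. Here is the step as drawn: `C=C[C:2](=[O:9])[C:7](C)(O)[O:6]C>>C=C[C:2]1([O:6]C)[O:9][C:7]1(C)O`. In this step two carbon-oxygen bonds form, a carbon-oxygen bond breaks and a carbon-oxygen double bond becomes a single bond; the steps of its class, steps that start from one molecule, taken from two public data sets and computed anew, all share this pattern of bonds between the same elements. In the steps of one class the same bonds change and the same ones share an atom; the members have at most 10 non-hydrogen atoms.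

What do you have on the left? One open-chain ketone, and next to its carbonyl group stands a carbon with two oxygens on it, which you can count at C7. Which bond is lost? C7-O6 breaks, and O6 takes its methyl group with it. Where does that oxygen end up? On the carbonyl carbon: C2-O6 forms in the same step. And what becomes of the carbonyl oxygen? C2-O9 drops to a single bond, and C7-O9 forms. Now look at the right-hand side, `C=C[C:2]1([O:6]C)[O:9][C:7]1(C)O`: what is new there is a three-membered ring made of C2, O9 and C7. In that ring, C2 now bears the methoxy group and the vinyl group, and C7 bears the methyl group and the hydroxyl group.

Gas phase, electronic energies, barriers from the minimum at the reactant end of the path; the geometries come from B3LYP-D3(BJ)/def2-SVP. 53.8 kcal/mol at B3LYP/def2-SVP, 54.1 kcal/mol at B3LYP-D3(BJ)/def2-SVP: this step's barrier moves by +0.3 kcal/mol between the two. Eight of ten of the 72 steps of its class computed alike show a move between -0.8 kcal/mol and +0.4 kcal/mol, with a median of -0.2 kcal/mol: this step lies inside that span. A small median move, -0.2 kcal/mol: the allowance is what to mind; for a next step computed alike expect the barrier at B3LYP-D3(BJ)/def2-SVP within 0.6 kcal/mol of its barrier at B3LYP/def2-SVP plus the class's median: it held in eight of ten or more of these steps. For this step the sum of 53.8 kcal/mol and the median is 53.6 kcal/mol; the barrier at B3LYP-D3(BJ)/def2-SVP is 54.1 kcal/mol, 0.5 kcal/mol away, within the allowance; without the median the distance is 0.3 kcal/mol; here the barrier at B3LYP/def2-SVP taken as it is lies nearer than the sum. This step belongs to the 72 steps counted.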